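All four paths begin from the same two molecules, the diene `C1CC1[C:3]([CH:8]=[CH2:2])=[CH2:7]` and the dienophile `C/[CH:4]=[CH:6]/[N+](=O)[O-]`. The diene carries a cyclopropyl ring on C3, one of its two inner carbons, and C8 is the other; C2 and C7 are its terminal methylene carbons. The dienophile has a methyl group on C4 and a nitro group on C6. At the transition state of every path the reacting atoms form a ring of six atoms. In every product C8-C3 rises to a double bond, while C2-C8, C3-C7 and C4-C6 each drop to a single bond.

The fork lies in which end meets which. In the para products C2-C6 and C7-C4 form, as drawn for the exo para path in `C1CC1[C:3]([CH:8]=[CH2:2])=[CH2:7].C/[CH:4]=[CH:6]/[N+](=O)[O-]>>C[C@@H:4]1[CH2:7][C:3](C2CC2)=[CH:8][CH2:2][C@H:6]1[N+](=O)[O-]`. In the meta products C2-C4 and C7-C6 form, as drawn for the exo meta path in `C1CC1[C:3]([CH:8]=[CH2:2])=[CH2:7].C/[CH:4]=[CH:6]/[N+](=O)[O-]>>C[C@@H:4]1[CH2:2][CH:8]=[C:3](C2CC2)[CH2:7][C@H:6]1[N+](=O)[O-]`. Each pairing comes in an exo and an endo form, which gives four named paths: exo para, exo meta, endo para and endo meta. How far has each new bond come at each transition state? What barrier does each path show? Does any gap among them name a winner?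

Progress along a bond needs a measure. Bond orders are Wiberg bond orders in the IAO basis, at B3LYP-D3(BJ)/def2-SVP. Energies need a convention too: here the level is ωB97M-V/def2-TZVP//B3LYP-D3(BJ)/def2-SVP in the gas phase, energies are told in electronic energy and a barrier is measured from the separated molecules, save where something else is named.

Take the exo para path. C2-C6 has covered 25% of the way to its product bond order at the transition state of the exo para path, and C7-C4 has covered 44% of the way to its product bond order. For the pair, the two forming bonds have made 34% of their change in bond order on average. This path has a barrier of 15.9 kcal/mol in electronic energy above the separated molecules at ωB97M-V/def2-TZVP//B3LYP-D3(BJ)/def2-SVP in the gas phase on the exo para path.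

The exo meta path joins the ends the other way. C2-C4 has covered 39% of the way to its product bond order at the transition state of the exo meta path, and C7-C6 has covered 28% of the way to its product bond order. For the pair, the two forming bonds have made 33% of their change in bond order on average. This path shows a barrier of 17.2 kcal/mol in electronic energy above the separated molecules at ωB97M-V/def2-TZVP//B3LYP-D3(BJ)/def2-SVP in the gas phase on the exo meta path.

The endo para path closes C2-C6 and C7-C4 again. C2-C6 has covered 24% of the way to its product bond order at the transition state of the endo para path, and C7-C4 has covered 44% of the way to its product bond order. For the pair, the two forming bonds have made 34% of their change in bond order on average. This path has a barrier of 15.7 kcal/mol in electronic energy above the separated molecules at ωB97M-V/def2-TZVP//B3LYP-D3(BJ)/def2-SVP in the gas phase on the endo para path.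

The endo meta path remains. C2-C4 has covered 40% of the way to its product bond order at the transition state of the endo meta path, and C7-C6 has covered 27% of the way to its product bond order. For the pair, the two forming bonds have made 33% of their change in bond order on average. This path comes to a barrier of 16.6 kcal/mol in electronic energy above the separated molecules at ωB97M-V/def2-TZVP//B3LYP-D3(BJ)/def2-SVP in the gas phase on the endo meta path.

Now the two para paths, side by side. The barrier in electronic energy above the separated molecules at ωB97M-V/def2-TZVP//B3LYP-D3(BJ)/def2-SVP in the gas phase of the endo para path and that of the exo para path lie 0.2 kcal/mol apart, which counts as about the same. The endo para path and the exo para path lie too close to name a winner. The four paths together span a range of 1.5 kcal/mol between the lowest and the highest value of the barrier in electronic energy above the separated molecules at ωB97M-V/def2-TZVP//B3LYP-D3(BJ)/def2-SVP in the gas phase in the series. Within the exo pair, the barrier in electronic energy above the separated molecules at ωB97M-V/def2-TZVP//B3LYP-D3(BJ)/def2-SVP in the gas phase on the exo meta path, 17.2 kcal/mol, is higher than that on the exo para path, 15.9 kcal/mol. Within the meta pair, the barrier in electronic energy above the separated molecules at ωB97M-V/def2-TZVP//B3LYP-D3(BJ)/def2-SVP in the gas phase on the exo meta path, 17.2 kcal/mol, and that on the endo meta path, 16.6 kcal/mol, are about the same. Within the endo pair, the barrier in electronic energy above the separated molecules at ωB97M-V/def2-TZVP//B3LYP-D3(BJ)/def2-SVP in the gas phase on the endo meta path, 16.6 kcal/mol, and that on the endo para path, 15.7 kcal/mol, are about the same.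

How evenly do the two new bonds form at each transition state? In rising order of the synchronicity at the transition state: the endo para path, 0.71, and the exo para path, 0.72, about the same; the endo meta path, 0.80, and the exo meta path, 0.83, about the same. For the para pairing, the calculation also compares the two bonds directly: at the transition state of the exo para path, C2-C6 is less advanced than C7-C4, and at the transition state of the endo para path, C7-C4 is further along than C2-C6. Where on the way to the products do these structures lie? The transition state is early in all four paths. What reaction energies do the four products show? In rising order of the reaction energy in electronic energy between the separate, relaxed molecules of the two sides at ωB97M-V/def2-TZVP//B3LYP-D3(BJ)/def2-SVP in the gas phase: the exo para path, -50.1 kcal/mol, and the endo meta path, -50.0 kcal/mol, and the endo para path, -50.0 kcal/mol, and the exo meta path, -50.0 kcal/mol, about the same.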